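Which bonds have to be made and broken in `C[C:5]#[N+:4][S-:7].CO[C@H](C)[CH:2]=[O:9]>>CO[C@H](C)[C@@H:2]1[C:5](C)=[N:4][S:7][O:9]1`?

The step drawn here, read from left to right, is a 1,3-dipolar cycloaddition of a nitrile sulfide to a carbonyl group. This way round is one of two ways in which these two partners could add; calculation alone does not settle which way such partners take in an experiment.

Two bonds form, C5-C2 and S7-O9, and no bond breaks outright.

What does each partner bring? The nitrile sulfide `C[C:5]#[N+:4][S-:7]` has a chain of three atoms, C5, N4 and S7. C5 bears a methyl group and is triply bonded to N4; N4 carries a formal positive charge and S7 a formal negative charge. The aldehyde `CO[C@H](C)[CH:2]=[O:9]` brings its carbonyl group, with carbon C2 and oxygen O9. C2 bears a hydrogen and a carbon stereocentre that carries a methoxy group and a methyl group.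

Which atoms pair up? C5, at one end of the chain, joins the carbonyl carbon C2, and S7, at the opposite end, joins the carbonyl oxygen O9.

What is new in the product `CO[C@H](C)[C@H:2]1[O:9][S:7][N:4]=[C:5]1C`? A five-membered ring of C2, C5, N4, S7 and O9 is new. C5-N4 is drawn there as a double bond, and C2-O9 drops to a single bond. C2 is now a ring stereocentre, and S7 bears N4 and O9, with the formal charges gone.

Geometries from B3LYP-D3(BJ)/def2-SVP; on them electronic energies in the gas phase, barriers from the separated molecules.

The barrier of this step: 18.1 kcal/mol at B3LYP/def2-SVP; 11.0 kcal/mol at B3LYP-D3(BJ)/def2-SVP; the move, -7.1 kcal/mol. In its class the 52 steps computed alike have a median move of -7.7 kcal/mol; eight of ten of those steps lie between -9.1 kcal/mol and -6.0 kcal/mol: this step lies inside that span. Take what B3LYP/def2-SVP gives for the barrier of a next step computed alike, add the class's median, and the result estimates the B3LYP-D3(BJ)/def2-SVP barrier within an allowance of 1.7 kcal/mol: the sum lay that near in eight of ten or more of the steps counted. This step's own barriers, 18.1 kcal/mol at B3LYP/def2-SVP and 11.0 kcal/mol at B3LYP-D3(BJ)/def2-SVP, differ by 7.1 kcal/mol; the sum with the median, 10.4 kcal/mol, is 0.6 kcal/mol off, within the allowance. This step does not belong to the 52 steps counted.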